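`C1C[N+:5]([O-:2])=[CH:9]C1.CC(=O)OC[C:1]#[C:7]C`

The ring in which the bonds change holds five atoms: O2, N5 and C9 from one partner, C1 and C7 from the other. The reaction as drawn is `C1C[N+:5]([O-:2])=[CH:9]C1.CC(=O)OC[C:1]#[C:7]C>>CC(=O)OC[C:1]1=[C:7](C)[O:2][N:5]2CCC[C@H:9]21`. The step drawn here, read from left to right, is a 1,3-dipolar cycloaddition of a nitrone to an alkyne.

Read the left side atom by atom. In the nitrone, N5 carries a formal positive charge, and O2, bonded to it, carries a formal negative charge. N5 is doubly bonded to C9, which bears one hydrogen. Three methylene groups link C9 back to N5. The ring of the nitrone has five members. In the alkyne, C1 and C7 are joined by a triple bond. C7 bears a methyl group, and C1 bears a methylene group that carries the ester group.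

Now read the right side. C9-C1 is a new bond and O2-C7 is a new bond, so two bonds form. C9-N5 drops to a single bond. C1-C7, triple on the left, is a double bond on the right. O2 is now bonded to both N5 and C7, and C9 keeps its hydrogen. The ester group stands on the same methylene group at C1 on both sides of the arrow. The new ring shares N5 and C9 with the ring of the nitrone.

Along the path, energies are given in electronic energy at B3LYP-D3(BJ)/def2-SVP in the gas phase and a barrier is counted from the complex of the two partners, unless something else is named. The charges are IAO charges and the bond orders are of Wiberg's kind, in the IAO basis. Take the atom pairs of the two new bonds, C9 with C1 and O2 with C7. 4% into the stretch of the path in which the bonds change, the electronic energy at B3LYP-D3(BJ)/def2-SVP in the gas phase stands at 9.7 kcal/mol above the complex of the two partners; C9-C1 is 2.69 Å long (bond order 0.06), O2-C7 is 2.51 Å long (0.06).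

Where does the transition state lie on this path? The transition state comes at 43% of the stretch of the path in which the bonds change. The saddle point carries a 17.9 kcal/mol barrier at B3LYP-D3(BJ)/def2-SVP in the gas phase, in electronic energy, above the complex of the two partners. Beside it stands a 20.3 kcal/mol barrier at ωB97M-V/def2-TZVP//B3LYP-D3(BJ)/def2-SVP in the gas phase, in electronic energy, above the complex of the two partners.

How far have the two forming bonds come at that saddle point? The two forming bonds have made 31% of their change in bond order at the transition state, on average: by that measure (under 40% early, over 60% late) it is early; where it lies on the way, in per cent of the stretch, is another measure.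

And do C9-C1 and O2-C7 change one after the other, or side by side? Along the path C9-C1 and O2-C7 change together. At the transition state, C9-C1 and O2-C7 are about equally far along. Along the path the bonds change in one stage.

Look once more at the same atom pairs, C9 with C1 and O2 with C7. 98% into the stretch of the path in which the bonds change, the electronic energy at B3LYP-D3(BJ)/def2-SVP in the gas phase stands at 26.1 kcal/mol below the complex of the two partners; C9-C1 is 1.60 Å long (bond order 0.94), O2-C7 is 1.41 Å long (1.00). At 98% of that stretch the path is not yet at its end: the energy there lies 14.2 kcal/mol above the minimum at the product end of the path. Over the step as drawn, the calculation gives a reaction energy of -40.3 kcal/mol at B3LYP-D3(BJ)/def2-SVP in the gas phase, in electronic energy, between the minima at the two ends of the path.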